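The forecaster's first thought on seeing the structures would be that a hydrazinyl nitrogen should shift from the carbonyl carbon to the methylene carbon across the nitrogen between them. Let us put the two drawings on the board and read them ourselves. The reactant is `N[NH:8][C:6](=O)[N:7]=[CH2:3]` and the product is `N[NH:8][CH2:3][N:7]=[C:6]=O`. Between these two pictures N8-C3 forms and N8-C6 breaks. The reacting atoms N8, C6, N7 and C3 make a ring of four atoms at the saddle point.

Now we retell the argument. The forecaster reasoned that a shift through so small a ring should be costly. It reasoned that the lone pair on N8 could attack C3 while N8 is still bound to C6, so that the step should look like an addition within the molecule coupled to loss of an isocyanate. The forecaster thought the neighbouring amino group would make N8 a stronger nucleophile. It reasoned that C6 would open its angle as N8 leaves, and that this should help the departing fragment. Against this, the forecaster argued that the amide-type conjugation between N8 and C6 would have to be given up, and that the angle at N7 would have to close sharply. Weighing the two sides, it expected a moderately high barrier.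

On the energy balance, the forecaster judged that the reactant would give up urea conjugation and a reactive imine, while the product should gain a carbon-nitrogen single bond and an isocyanate. It expected the two sides to lie close in energy, so the transition state should be central. For the geometry, the forecaster pictured both partial bonds as well stretched. It expected N8-C3 to be the longer of the two, because the ring should keep C3 away until N7 bends.

The saddle point and the energies are the RGD1 data set's: electronic energies at B3LYP-D3/TZVP in the gas phase, each side as the set optimised it. The set assigned the saddle point to this reaction with a trained classifier and reports no path followed from it at a DFT level. Bond orders (Wiberg, IAO basis) and IAO charges are ours, at B3LYP-D3(BJ)/def2-SVP on the set's geometries.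

We begin with the geometry of the four-atom ring. The optimised saddle point has N8-C3 at 1.93 Å at the transition state. On that distance, the forecast of 2.05 Å for N8-C3 came out 0.12 Å too long, which counts as a hit. The bond to the carbonyl carbon comes next, and the same structure shows N8-C6 at 1.57 Å. The forecast of 1.85 Å for N8-C6 came out 0.28 Å too long.

Lengths are one measure, bond orders another. We find an N8-C3 bond order of 0.54 and an N8-C6 bond order of 0.78. The two bonds to N7 belong to the ring as well, with a C3-N7 bond order of 1.35 and a C6-N7 bond order of 1.35. Expressed as shares of the change between the reactant and the product, N8-C3 stands at 51% of its change in bond order, and N8-C6 stands at 35% of its change in bond order. For the pair, the two forming and breaking bonds have made 43% of their change in bond order on average. Where does that place the saddle point between the two sides? The blind forecast that the transition state would be central holds: this is a central transition state.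

What remains on the board is the energy. Between the two sides the calculation gives a reaction energy of 0.3 kcal/mol. For the way back we have a 46.6 kcal/mol reverse barrier above the product. In the forward direction the climb comes out as a barrier of 46.9 kcal/mol above the reactant. As for the height, the blind forecast of 35.0 kcal/mol for the barrier came out 11.9 kcal/mol too low.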